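A: The forecaster could see the structures, the bonds that change, the level and the medium; it could see no number from the calculation. The step as drawn: `CS[C@@]1(C)C[C@H:1]2[CH:6]=[CH:8][C@@H:4]1[C:7](=O)[O:9]2>>O=[C:7]=[O:9].CS[C@@]1(C)C[CH:1]=[CH:6][CH:8]=[CH:4]1`.

B: What class of step is that?

A: The step drawn here, read from left to right, is a retro-Diels-Alder loss of carbon dioxide from the bicyclic adduct of a 2-pyrone and an alkene.

B: Walk me through the drawing.

A: C1 and C4 are the bridgeheads. One bridge is C6 and C8, joined by a double bond. A second is the lactone link of C7 and O9, with C7 carrying the carbonyl oxygen. The third runs through a methylene carbon and the quaternary carbon bearing the methylthio and methyl groups, and that quaternary carbon is bonded to C4.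

B: What has to change?

A: C4-C7 breaks and C1-O9 breaks. C7 and O9 leave as carbon dioxide, and O9-C7 rises to a double bond. In the remaining ring, C4-C8 rises to a double bond, C6-C1 rises to a double bond, and C8-C6 drops to a single bond.

B: What did the forecaster make of the barrier?

A: The forecaster thought the methylthio group could weakly support C4 during the lengthening of C4-C7. It assumed that the substituents would matter only in a minor way. It reasoned that the barrier would lie in the usual range for lactones losing carbon dioxide.

B: And the two breaking bonds?

A: The forecaster reasoned that C1-O9 would be the more polar bond and that its oxygen would carry charge readily. It expected C1-O9 to be stretched further at the transition state, and it expected C4-C7 to lag slightly.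

B: The look of the transition state?

A: The forecaster pictured both bonds stretched and the ring moving toward the diene. It concluded that the transition state would be central, neither clearly early nor clearly late.

B: Now the calculation. How high is the climb?

A: Energies are given in electronic energy at ωB97M-V/def2-TZVP//B3LYP-D3(BJ)/def2-SVP in the gas phase and a barrier is counted from the reactant at its lowest located minimum, unless something else is named. The overall balance of the step is a -3.8 kcal/mol reaction energy at ωB97M-V/def2-TZVP//B3LYP-D3(BJ)/def2-SVP in the gas phase, in electronic energy, between the separate, relaxed molecules of the two sides. The climb to the saddle point costs a 37.4 kcal/mol barrier at ωB97M-V/def2-TZVP//B3LYP-D3(BJ)/def2-SVP in the gas phase, in electronic energy, above the reactant at its lowest located minimum. The blind forecast of 33.0 kcal/mol for the barrier in electronic energy above the reactant at its lowest located minimum at ωB97M-V/def2-TZVP//B3LYP-D3(BJ)/def2-SVP in the gas phase lies 4.4 kcal/mol under the calculated value.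

B: How many stages does the path have?

A: The path has a single stage. The optimised saddle point has a single imaginary frequency of 511i cm-1. Of the stretching of the two breaking bonds in the imaginary mode, C4-C7 makes up 55%.

B: What about the carbon-carbon bond?

A: The optimised structures give C4-C7 at 1.53 Å at the reactant end of the path and C4-C7 at 1.76 Å at the transition state. The forecast of 2.05 Å for C4-C7 is 0.29 Å longer than the calculated value.

B: And the carbon-oxygen bond?

A: Here the structures give C1-O9 at 1.45 Å at the reactant end of the path and C1-O9 at 2.17 Å at the transition state. The forecast of 2.15 Å for C1-O9 is 0.02 Å shorter than the calculated value and counts as a hit.

B: How far has each bond come in electronic terms?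

A: The charges are IAO charges and the bond orders are of Wiberg's kind, in the IAO basis, at B3LYP-D3(BJ)/def2-SVP. The saddle point carries C4-C7 with a bond order of 0.62 at the transition state and C1-O9 with a bond order of 0.28. Around the ring it carries C4-C8 with a bond order of 1.23, C6-C1 with a bond order of 1.42 and C8-C6 with a bond order of 1.46. The departing fragment has O9-C7 with a bond order of 1.48.

B: And as progress?

A: C4-C7 stands at 34% of its change in bond order, and C1-O9 stands at 69% of its change in bond order. At the transition state, C1-O9 is further along than C4-C7. On average the two breaking bonds stand at 51% of their change in bond order at the transition state. The same structure has a synchronicity of 0.66 at the transition state. The blind forecast that the transition state would be central holds: this is a central transition state.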